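Start with the bonds in this step: `[RhH2+:6]<-1<-2(<-[P:1](C)(c3c([P:3]2(C)C)cccc3)C)(<-[CH2:5]=[CH:4]1[C@@]1(C)[C@H](C(=C)CO)[C@@H]2[C@H]([C@@H](C(=O)O2)C)[C@@H](O)C1)<-[OH]C>>[RhH+:6]<-1([C@H:4]([CH3:5])[C@]2(C)C[C@H](O)[C@@H]3[C@@H]([C@H]2C(CO)=C)OC(=O)[C@H]3C)(<-[P:3](c2ccccc2[P:1]1(C)C)(C)C)<-[OH]C`. C5-H6 forms, and Rh6-H6 and Rh6-C5 pass into an agostic contact. The step is an insertion of an alkene into one rhodium-hydrogen bond of a cationic dihydride. In the starting complex Rh6 carries bis(dimethylphosphino)benzene and methanol; the alkene of the substrate sits on the metal through C4 and C5, with the former H6 and a second hydride alongside. That alkene hangs from a quaternary ring carbon bearing a methyl group, in a six-membered ring fused to a five-membered lactone, and C5 is its terminal carbon. The alkene starts lined up with the bond from Rh6 to H6, so no turn is in the barrier. The system is a singly charged cation, taken without a counterion. Both energies and geometries were obtained with a neural network potential named OrbMol v2.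

The forecaster had a note on the starting form, the drawing and the kind of step, and no number. It took the metal for a cationic, electron-poor centre held by a rigid, strongly donating chelate whose small methyl groups added little crowding, and the mobile hydrides and the aligned alkene pointed to an easy migration of H6 to C5. It then marked the regiochemistry as the less favourable one, with H6 going to terminal C5 and the metal ending on internal C4 beside a quaternary ring carbon, and it reasoned that this crowding would lift the saddle point and weaken the new metal-carbon bond. It therefore placed the barrier above what an unhindered terminal alkene would need. For the energy change it weighed a new carbon-hydrogen bond and a metal-carbon bond against the lost metal-hydrogen bond and the alkene's pi bond and donation, and it judged that an unsaturated product and a hindered secondary alkyl limited the gain, with an agostic contact or help from a substrate oxygen recovering some of it. It settled on a mildly exothermic step, and it pictured a fairly early to central saddle point with Rh6-H6 stretched and H6 bridging towards C5.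

OrbMol v2 approximates ωB97M-V/def2-TZVPD, and a small network trained at that level on similar steps corrected the electronic energies. Zero-point energy is left out of the electronic energies, and a hydrogen moves in this step. Numbers mean gas-phase electronic energy, measured from the first minimum. The calculation yields a 3.5 kcal/mol barrier. One starting conformer lies behind the barrier. For the barrier the guess came to 9.0 kcal/mol, 5.5 kcal/mol too high. Forms with the ligands rearranged were not computed. The end lies 1.6 kcal/mol below the start, which leaves an activation barrier of 5.1 kcal/mol for the way back. The guess for the end minus the start, -3.0 kcal/mol, lay 1.4 kcal/mol too low.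

Now the geometry, beginning with the bond that breaks. Rh6-H6 passes from 1.57 Å at the start to 1.61 Å in the transition structure and to 1.81 Å at the end. The forecast of 1.70 Å for Rh6-H6 at the saddle point was 0.09 Å too long. Rh6-C5 runs from 2.28 Å through 2.24 Å in the transition state to 2.29 Å. At the saddle point Rh6-C4 is 2.17 Å, at the end 2.09 Å, and C4-C5 is 1.37 Å at the start, 1.42 Å in the transition structure and 1.49 Å at the end. At the start Rh6-P1 is 2.39 Å, at the saddle point 2.34 Å, at the end 2.25 Å, and at the start Rh6-P3 is 2.25 Å, at the transition state 2.30 Å, at the end 2.34 Å. The angle Rh6-H6-C5 reads about 90° at the saddle, against 71° at the start and 97° at the end. No length is given for C5-H6 at the saddle point, where the method is less certain. At the end C5-H6 is 1.20 Å. At the end H6 and C5 are held by Rh6 in an agostic contact that is not drawn.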